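`CC(=O)OC[CH2:5][C:7](=O)[N:6]=[N+:9]=[N-:2]>>CC(=O)OC[CH2:5][N:6]=[C:7]=O.[N:9]#[N:2]`

`CC(C)O[CH2:5][C:7](=O)[N:6]=[N+:9]=[N-:2]>>CC(C)O[CH2:5][N:6]=[C:7]=O.[N:9]#[N:2]`

Taken from left to right as drawn, each of the two reactions is a Curtius rearrangement.

The acetoxymethyl member and the isopropoxy member both have an acyl azide on the left-hand side: carbonyl carbon C7 is bonded to methylene carbon C5 and to N6, the inner end of the azide chain N6, N9, N2. The right-hand side of each holds two molecules: an isocyanate, whose chain runs from C5 through N6 to C7 and its oxygen, and dinitrogen, made up of N9 and N2. One bond is new on the right-hand side, C5-N6. C5-C7 and N6-N9 are gone. C7-N6 rises to a double bond, and N9-N2 rises to a triple bond. The one group that is changed stands on C5, an atom whose bonds change, and it stands there on both sides of each reaction. In the acetoxymethyl member, C5 carries the acetoxymethyl group, attached through that group's methylene carbon. In the isopropoxy member, C5 carries the isopropoxy group, attached through its oxygen. The changed group is thus two bonds away from C7 on the left-hand side and two bonds away from N6 on the right-hand side, with C5 between them.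

What is compared throughout is the reaction energy at B3LYP-D3(BJ)/def2-SVP in the gas phase; a reaction energy is, for both members, the difference between the separate, relaxed molecules of the two sides, left-hand side subtracted from right-hand side; structures are not part of the comparison: reactants and products are those of B3LYP-D3(BJ)/def2-SVP, and so are the harmonic frequencies; a difference of 1.0 kcal/mol or less is too close to call; above that, the lower reaction energy is the more negative or less positive one; in the zero-point-corrected energy each molecule's electronic energy is raised by the zero-point energy of its harmonic vibrations.

In electronic energy the reaction energy of the acetoxymethyl member is -44.5 kcal/mol and that of the isopropoxy member -47.6 kcal/mol: a difference of 3.1 kcal/mol, and the isopropoxy member lies lower.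

Taken in the zero-point-corrected energy, the reaction energy is -46.9 kcal/mol in the acetoxymethyl member's case and -49.7 kcal/mol in the isopropoxy member's; the two differ by 2.8 kcal/mol, with the isopropoxy member the lower.

On paper, the isopropoxy member's reaction forwards and the acetoxymethyl member's backwards add up to an exchange, whose energy is the isopropoxy member's reaction energy less the acetoxymethyl member's.

Between electronic energy and the zero-point-corrected energy the shifts in reaction energy are -2.4 kcal/mol for the acetoxymethyl member, -2.1 kcal/mol for the isopropoxy member; that takes the difference from -3.1 kcal/mol to -2.8 kcal/mol: a change of 0.3 kcal/mol.

For 297 counted pairs from 203 reactions of the class, the median sizes are 2.6 kcal/mol for the shift of a reaction energy and 0.1 kcal/mol for the change of a difference; in eight pairs out of ten the change stays at 0.2 kcal/mol or less; a lower member can be named in electronic energy in 148 pairs: in the zero-point-corrected energy the same member is lower in 138, the other in none, and the call is too close in 10; the pairs counted for the class include this pair.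

If a further pair from the class is to be judged, carry the difference in electronic energy over unchanged; eight times out of ten the difference in the zero-point-corrected energy lies within 0.2 kcal/mol of that; in 138 of the 148 ranked pairs the lower member stays the same; for a single reaction energy the median shift is 2.6 kcal/mol: at least twice a difference's 0.1 kcal/mol; the 0.2 kcal/mol reflects how the differences scatter, not how accurate the harmonic treatment is.

For this pair the rule is off by 0.3 kcal/mol, a miss outside the 0.2 kcal/mol that covers eight pairs in ten; the ranking is the same both times: the isopropoxy member lies lower in electronic energy and in the zero-point-corrected energy.

How often such an estimate holds was counted on some computed cases of the class; for further cases it may hold less often.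

On the same geometries the more reliable ωB97M-V/def2-TZVP gives electronic reaction energies of -53.3 kcal/mol for the acetoxymethyl member and -57.1 kcal/mol for the isopropoxy member.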